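`Fc1ccccc1[C:9]#[N+:6][S-:4].COC[C:3]#[CH:2]>>COC[c:3]1[s:4][n:6][c:9](-c2ccccc2F)[cH:2]1`

`Fc1ccccc1[C:9]#[N+:6][S-:4].CC[C:3]#[CH:2]>>CC[c:3]1[s:4][n:6][c:9](-c2ccccc2F)[cH:2]1`

Each of the two reactions drawn here, read from left to right, is a 1,3-dipolar cycloaddition of a nitrile sulfide to an alkyne.

The methoxymethyl member and the ethyl member start from the same nitrile sulfide. In it, C9 carries a phenyl ring with fluorine on the ring carbon next to the point of attachment, C9 is triple-bonded to N6, and N6 is bonded to S4; the formal positive charge stands on N6 and the formal negative charge on S4. The partner in each member is a terminal alkyne, with hydrogen on C2 and the varied group on C3. Two bonds form in each reaction, C9-C2 and S4-C3, and no bond breaks as drawn. C9-N6 and C2-C3 are triple bonds in the reactants and ring bonds in the products, and the nitrogen-sulfur bond stays in place.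

The one group that is changed sits on C3, an atom of the new S4-C3 bond. A methylene carbon is bonded directly to C3 in both members. The next atom differs: in the methoxymethyl member it is an oxygen bearing a methyl group, and in the ethyl member it is the carbon of a methyl group.

Each product is an isothiazole, a five-membered ring in which sulfur and nitrogen are bonded to each other. The ring runs S4, N6, C9, C2, C3, with the fluorophenyl ring on C9, hydrogen on C2 and the varied group on C3, next to S4.

The two barriers have the same kind of zero: the separated molecules; every barrier below is an electronic energy in the gas phase; each structure is the one optimised at B3LYP-D3(BJ)/def2-SVP, whatever the level of its energy; which barrier is the lower is said only for gaps over 1.0 kcal/mol.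

For the methoxymethyl member the barrier at M06-2X/def2-TZVP is 10.9 kcal/mol, for the ethyl member it is 13.0 kcal/mol; the methoxymethyl member's is the lower by 2.1 kcal/mol.

At ωB97M-V/def2-TZVP, the methoxymethyl member has a barrier of 9.1 kcal/mol and the ethyl member one of 11.2 kcal/mol: the methoxymethyl member has the lower barrier, by 2.1 kcal/mol.

The methoxymethyl member's barrier moves by -1.8 kcal/mol from M06-2X/def2-TZVP to ωB97M-V/def2-TZVP, the ethyl member's by -1.8 kcal/mol; the gap, the ethyl member's barrier less the methoxymethyl member's, stays at +2.1 kcal/mol: unchanged to the tenth.

Over 434 counted pairs, made of 325 reactions of this class, 2.0 kcal/mol is the median size of a barrier's move and 0.1 kcal/mol that of a gap's; eight of ten gaps move by 0.4 kcal/mol or less; where the gap is called at M06-2X/def2-TZVP, in 162 pairs, the order holds at ωB97M-V/def2-TZVP in 135, turns in none and is too close to call in 27; this pair is among those counted.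

If a further pair of this class is in question, the estimate of the gap at ωB97M-V/def2-TZVP is the gap at M06-2X/def2-TZVP, to within 0.4 kcal/mol in eight cases of ten; the barriers themselves move at least twice as far: 2.0 kcal/mol in the median against 0.1 kcal/mol; what is counted is what the change of level does to a pair's gap, not the error of either level.

This pair's own move of the gap, 0.0 kcal/mol, lies within the 0.4 kcal/mol that covers eight cases of ten; the methoxymethyl member has the lower barrier at M06-2X/def2-TZVP and at ωB97M-V/def2-TZVP alike: the order holds.

How often such an estimate holds was counted on some computed cases of the class; for further cases it may hold less often.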